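`COC(=O)[N-:6][N+:4](C)=[CH2:1].C1CC1[C:2]#[CH:3]`

C1 is a methylene end, drawn with a double bond to N4. N4 bears a methyl group and a formal positive charge, and it is joined to N6. N6 bears a methoxycarbonyl group and a formal negative charge, so the three atoms C1, N4 and N6 form one chain with charges of opposite sign on its two nitrogen atoms. The other molecule is a terminal alkyne: C2 carries a cyclopropyl group, and C3 carries a single hydrogen atom. The reaction as drawn is `COC(=O)[N-:6][N+:4](C)=[CH2:1].C1CC1[C:2]#[CH:3]>>COC(=O)[N:6]1[N:4](C)[CH2:1][C:2](C2CC2)=[CH:3]1`. The labels link C1 to C2 and N6 to C3, so two bonds form, C1-C2 and N6-C3. The methylene end thus bonds to the alkyne carbon that bears the cyclopropyl group, and the nitrogen that bears the methoxycarbonyl group bonds to the alkyne carbon that bears the hydrogen. C1-N4 drops to a single bond. C2-C3 is drawn triple on the left and double on the right. The product `COC(=O)N1C=C(C2CC2)CN1C` is a five-membered ring with two adjacent nitrogen atoms and one carbon-carbon double bond. The step drawn here, read from left to right, is a 1,3-dipolar cycloaddition of an azomethine imine to an alkyne.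

The drawing leaves open where the transition state lies on the path and how high it stands. Charges are IAO charges and bond orders are Wiberg bond orders in the IAO basis. Energies are given in electronic energy at B3LYP-D3(BJ)/def2-SVP in the gas phase and a barrier is counted from the complex of the two partners, unless something else is named. Along the path the bonds change in one stage. The pairs of atoms to watch are C1 with C2 and N6 with C3. On the path, 2% into the stretch of the path in which the bonds change, the electronic energy at B3LYP-D3(BJ)/def2-SVP in the gas phase stands at 7.4 kcal/mol above the complex of the two partners; C1-C2 is 2.82 Å long (bond order 0.05), N6-C3 is 2.56 Å long (0.06).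

Where does the transition state lie? In the calculation, 38% of the stretch of the path in which the bonds change lies before the transition state. How high does it stand? The calculation gives it a barrier that comes to 12.6 kcal/mol in electronic energy above the complex of the two partners at B3LYP-D3(BJ)/def2-SVP in the gas phase. Right beside it stands a barrier that comes to 15.1 kcal/mol in electronic energy above the complex of the two partners at ωB97M-V/def2-TZVP//B3LYP-D3(BJ)/def2-SVP in the gas phase. How far have the two forming bonds come at that point? In the optimised structure, the two forming bonds have made 26% of their change in bond order at the transition state, on average: by that measure (under 40% early, over 60% late) it is early; where it lies on the way, in per cent of the stretch, is another measure.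

C1-C2 and N6-C3 are again the bonds to look at. Then, 49% into the stretch of the path in which the bonds change, the electronic energy at B3LYP-D3(BJ)/def2-SVP in the gas phase stands at 11.0 kcal/mol above the complex of the two partners; C1-C2 is 2.15 Å long (bond order 0.43), N6-C3 is 2.12 Å long (0.40). From the point at 49% of that stretch the energy has 68.8 kcal/mol yet to fall to the minimum at the product end of the path. The step has a reaction energy that comes to -57.8 kcal/mol in electronic energy between the minima at the two ends of the path at B3LYP-D3(BJ)/def2-SVP in the gas phase.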